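`C[c:6]1[n:4][n:1][n:5](Cc2ccccc2)[n:9]1`

A methyl group sits on C6 and a benzyl group on N5, and both atoms belong to the ring of the reactant. The reaction as drawn is `C[c:6]1[n:4][n:1][n:5](Cc2ccccc2)[n:9]1>>C[C:6]#[N+:9][N-:5]Cc1ccccc1.[N:4]#[N:1]`. As drawn, from left to right, this step is a loss of dinitrogen from a 2,5-disubstituted tetrazole to a nitrile imine.

What does the ring of the reactant look like? It has five members, one carbon and four nitrogens, and it is drawn aromatic. Going round it, the order of the atoms is C6, N4, N1, N5, N9, with N9 bonded back to C6. N5 therefore has N1 and N9 as its ring neighbours, and C6 has N4 and N9. Three ring atoms, N4, N1 and N9, carry no substituent.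

Which ring bonds are lost? Two of them: C6-N4 breaks and N5-N1 breaks. These two bonds lie on either side of the pair N4 and N1, and cutting both divides the ring into two fragments. One is that pair of nitrogens; the other is the chain that runs from C6 through N9 to N5.

What is new in each fragment? The pair becomes dinitrogen, `[N:4]#[N:1]`, with N1-N4 drawn as a triple bond. The chain becomes the open molecule `C[C:6]#[N+:9][N-:5]Cc1ccccc1`, in which C6-N9 is drawn as a triple bond, N9 carries a formal positive charge and N5 a formal negative charge.

Do the substituents take part? None of the bonds that change touches the methyl group or the benzyl group. The methyl group stays on C6 and the benzyl group on N5.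

Electronic energies in the gas phase, barriers from the reactant at its lowest located minimum; both levels on geometries from B3LYP-D3(BJ)/def2-SVP. This step's barrier reads 43.2 kcal/mol at B3LYP-D3(BJ)/def2-SVP and 49.9 kcal/mol at ωB97M-V/def2-TZVP, a move by +6.7 kcal/mol. Among the 125 steps of its class computed alike the median move is +7.9 kcal/mol; between +6.8 kcal/mol and +9.0 kcal/mol lie eight of ten: this step lies under the lower end of that span. Add the class's median to a barrier at B3LYP-D3(BJ)/def2-SVP: in eight of ten or more of these steps the sum lay within 1.1 kcal/mol of the barrier at ωB97M-V/def2-TZVP; on a next step of the class allow for as much. Held against this step: the sum, 51.1 kcal/mol, lies 1.2 kcal/mol from the barrier at ωB97M-V/def2-TZVP, 49.9 kcal/mol: outside the allowance.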